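In `[CH:7]#[N+:5][CH2-:1].CCOC(=O)[CH:3]=[C:9](C)C>>CCOC(=O)[C@H:3]1[CH2:1][N:5]=[CH:7][C:9]1(C)C`, no bond has to be broken, and the bonds to be made are C7-C9 and C1-C3. The step drawn here, read from left to right, is a 1,3-dipolar cycloaddition of a nitrile ylide to an alkene. The ylide `[CH:7]#[N+:5][CH2-:1]` is a chain of three heavy atoms: C7 carries one hydrogen and a triple bond to N5, N5 bears the formal positive charge, and C1 is a methylene end with the formal negative charge. In the alkene `CCOC(=O)[CH:3]=[C:9](C)C`, C3 carries one hydrogen and the ester group, whose carbonyl carbon is attached to it, and C9, at the other end of the double bond, carries two methyl groups. C9-C3 drops to a single bond. Between C7 and N5 the product has a double bond in place of the triple bond, and the formal charges on N5 and C1 are gone. The product `CCOC(=O)[C@H:3]1[CH2:1][N:5]=[CH:7][C:9]1(C)C` is a neutral five-membered ring made up of C3, C1, N5, C7 and C9. C3 is the one stereocentre drawn in it. All barriers rest on electronic energies from B3LYP-D3(BJ)/def2-SVP; each barrier stands above the separated molecules; a solvent model enters by single points alone, on the geometries optimised in the gas phase. The barrier of this step is 2.3 kcal/mol in the gas phase, 2.8 kcal/mol in a conductor-like polarizable continuum model of toluene; the shift with the change of medium is +0.5 kcal/mol. Taking the 166 counted steps of the class together, a median shift of +1.0 kcal/mol is found, and a span of +0.5 kcal/mol to +1.5 kcal/mol for eight of ten; this step, itself counted, lies at the lower edge of that span. As for a further step of this class, its barrier in the gas phase plus 1.0 kcal/mol stands for the one in the conductor-like model of toluene, plus or minus 0.5 kcal/mol, the span's greatest distance from the median; that margin is on the change of medium alone. For the step at hand, 2.3 kcal/mol plus 1.0 kcal/mol gives 3.3 kcal/mol, while the conductor-like model of toluene gives 2.8 kcal/mol; the gap, 0.5 kcal/mol, lies inside the margin; the barrier in the gas phase, left as it is, lies just as far from the value computed in the conductor-like model of toluene, 0.5 kcal/mol.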